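Start with the structures as drawn: `COC[C@@H:7](C(=O)OC)[CH2:2][O:3][C:9](SC)=[S:4]>>COC[C:7](C(=O)OC)=[CH2:2].CS[C:9](=[O:3])[SH:4]`.

Which groups sit on the reacting atoms? In the reactant, C7 carries four different substituents: the hydrogen H7, a methoxymethyl group, a methyl ester group and the methylene carbon C2. C7 is therefore a stereocentre as drawn. C2 bears two hydrogens of its own and is bound to O3. O3 links C2 to C9, the thiocarbonyl carbon. C9 holds S4 by a double bond and also carries a methylthio group.

The step drawn here, read from left to right, is a Chugaev elimination.

What are the molecules on each side? The left side is one molecule, `COC[C@H:7]([CH2:2][O:3][C:9](=[S:4])SC)C(=O)OC`. The right side has two. One is `[CH2:2]=[C:7](COC)C(=O)OC`, a methyl acrylate with the methoxymethyl group on the carbon that holds the ester group. The other is `CS[C:9](=[O:3])[SH:4]`, in which C9 holds O3 by a double bond, keeps its methylthio group and is bound to S4, now a sulfur that bears the former H7.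

Which bonds form and which break? One bond forms: H7-S4. Two bonds break: H7-C7 and C2-O3. The remaining three bonds on the reacting atoms change their order as drawn. C7-C2 rises to a double bond. O3-C9 rises to a double bond. C9-S4 drops to a single bond.

What stays as it was? The methoxymethyl group and the ester group remain on C7, and the methylthio group remains on C9. In the alkene, C7 bears three substituents and is no stereocentre, while C2 is a terminal methylene carbon. The two hydrogens on C2 stay where they are drawn.

How are the reacting atoms connected? In the reactant, S4 and H7 stand at the two ends of a chain that runs through C9, O3, C2 and C7. The new H7-S4 bond joins those two ends, so the hydrogen passes from carbon to sulfur within one molecule. At the saddle point the reacting atoms H7, S4, C9, O3, C2 and C7 form a ring of six atoms.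

Counted from the minimum at the reactant end of the path, the energies are electronic, at B3LYP-D3(BJ)/def2-SVP in the gas phase; how far a bond has come is measured by the share made of its change in Wiberg bond order from end to end of the path. 34.2 kcal/mol is the barrier, +2.7 kcal/mol the reaction energy. At the saddle point H7-S4 measures 1.69 Å (bond order 0.43), H7-C7 measures 1.32 Å (bond order 0.46) and C2-O3 measures 1.96 Å (bond order 0.39).

There the three forming and breaking bonds have come 50% of their way on the mean; in its class, 42 steps computed alike, the median is 45% and eight of ten lie between 40% and 50%: this step lies at the upper edge of that span, within a point of its end. These steps split at their median reaction energy, +2.6 kcal/mol: the half with the lower reaction energies has its saddle points at a median of 41%, the other half at 48%: in this class the bonds have come less far at the saddle points of the steps with the lower reaction energies; this step is of the half with the higher reaction energies. Over 87 classes computed alike the classes' saddle points lie at a median of 27% in the most downhill third of the classes, by their median reaction energies (-107.9 kcal/mol to -31.5 kcal/mol), of 39% in the middle third and of 51% in the third at the uphill end (-9.5 kcal/mol to +39.7 kcal/mol); this step's class, at +2.6 kcal/mol, stands in the last third; for related steps textbooks know this direction, the more downhill the earlier the saddle point, as the Hammond postulate. Within 5 points of the median of this step's class: there lie eight of ten or more of its steps, and so much a next step of the class has to allow for; less far the lower that next step's reaction energy.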